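Student: How high is the barrier for this step, and how far does the number differ from level to level?

Tutor: Let us begin with the drawing: `C[Si](C)(C)Oc1cc[c:9]([N+:5]#[C-:3])cc1>>C[Si](C)(C)Oc1cc[c:9]([C:3]#[N:5])cc1`. On the left, the ring carbon C9 carries N5, and N5 is triple-bonded to the terminal carbon C3. N5 bears the formal positive charge and C3 the formal negative charge. The ring carbon opposite C9 carries an oxygen, and that oxygen carries a trimethylsilyl group; this part of the molecule is drawn the same on both sides. On the right, C9 carries C3, and N5 stands at the end of the chain, with the triple bond between C3 and N5 still in place. So one bond forms, C9-C3, and one bond breaks, C9-N5.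

As drawn, from left to right, this step is a rearrangement of an isocyanide to a nitrile.

Now to the energies. The saddle point and the minima on both sides were optimised at B3LYP-D3(BJ)/def2-SVP, the geometry's own level; every other level here is a single point on those same structures. How high does the saddle point stand over the reactant? What energy separates the two sides? And what does each of the other levels give for these two quantities?

For this step, what follows is electronic energy at B3LYP-D3(BJ)/def2-SVP in the gas phase wherever nothing else is named, with each barrier counted from the reactant at its lowest located minimum. On the optimised structures the step has a 41.5 kcal/mol barrier in electronic energy above the reactant at its lowest located minimum at B3LYP-D3(BJ)/def2-SVP in the gas phase. Between the two sides the calculation finds a reaction energy in electronic energy between the separate, relaxed molecules of the two sides at B3LYP-D3(BJ)/def2-SVP in the gas phase that comes to -20.1 kcal/mol.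

The remaining levels come one after another, by functional and then by basis set. Start with B3LYP/6-31G(d): what barrier and what reaction energy come out on the same structures? Here the step shows a 38.1 kcal/mol barrier in electronic energy above the reactant at its lowest located minimum at B3LYP/6-31G(d)//B3LYP-D3(BJ)/def2-SVP in the gas phase. For the two sides, on those geometries, there comes a reaction energy in electronic energy between the separate, relaxed molecules of the two sides at B3LYP/6-31G(d)//B3LYP-D3(BJ)/def2-SVP in the gas phase that comes to -22.5 kcal/mol. Going from B3LYP-D3(BJ)/def2-SVP to B3LYP/6-31G(d)//B3LYP-D3(BJ)/def2-SVP, in electronic energy in the gas phase, lowers the barrier, counted from the reactant at its lowest located minimum, by 3.4 kcal/mol.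

Now take M06-2X/6-311+G(d,p), again on the same structures: what does the saddle point cost there, and what do the two sides come to? On those geometries the step yields a 37.2 kcal/mol barrier in electronic energy above the reactant at its lowest located minimum at M06-2X/6-311+G(d,p)//B3LYP-D3(BJ)/def2-SVP in the gas phase. The two minima yield a reaction energy in electronic energy between the separate, relaxed molecules of the two sides at M06-2X/6-311+G(d,p)//B3LYP-D3(BJ)/def2-SVP in the gas phase that comes to -20.7 kcal/mol. Going from B3LYP-D3(BJ)/def2-SVP to M06-2X/6-311+G(d,p)//B3LYP-D3(BJ)/def2-SVP, in electronic energy in the gas phase, lowers the barrier, counted from the reactant at its lowest located minimum, by 4.3 kcal/mol.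

Finally take M06-2X/def2-TZVP, again on the same structures: what does the saddle point cost there, and what do the two sides come to? The saddle point comes out with a 38.0 kcal/mol barrier in electronic energy above the reactant at its lowest located minimum at M06-2X/def2-TZVP//B3LYP-D3(BJ)/def2-SVP in the gas phase. For the two sides there is a reaction energy in electronic energy between the separate, relaxed molecules of the two sides at M06-2X/def2-TZVP//B3LYP-D3(BJ)/def2-SVP in the gas phase that comes to -20.2 kcal/mol. Going from B3LYP-D3(BJ)/def2-SVP to M06-2X/def2-TZVP//B3LYP-D3(BJ)/def2-SVP, in electronic energy in the gas phase, lowers the barrier, counted from the reactant at its lowest located minimum, by 3.6 kcal/mol.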